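`CO/[CH:5]=[CH:2]/[CH:1]=[CH2:9].CC[C:7]#[C:6]C(=O)C(F)(F)F`

What has to be made and broken when these two molecules become one ring?

Start with the bonds to be made, C9-C6 and C5-C7, in the reaction as drawn: `CO/[CH:5]=[CH:2]/[CH:1]=[CH2:9].CC[C:7]#[C:6]C(=O)C(F)(F)F>>CC[C:7]1=[C:6](C(=O)C(F)(F)F)[CH2:9][CH:1]=[CH:2][C@H:5]1OC`.

The step drawn here, read from left to right, is a Diels-Alder reaction with an alkyne as the dienophile.

Turning an acyl group about its bond to the alkyne carbon can give more than one saddle point, and only one of them is given here, so its barrier is not shown to be the lowest; a check of eight reactions of amide, aldehyde, trifluoromethyl ketone and diester alkynes (b3lyp-d3bj with def2-svp, up to five starts each) found two to four, the two lowest about the same in height on six, close on two.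

On the left stands the diene, a chain of four carbons in the order C9, C1, C2, C5, with double bonds at C9-C1 and C2-C5 and a single bond at C1-C2 between them. C9 is a methylene end. C5 carries one hydrogen and a methoxy group, and the methoxy group and C1 are drawn trans across the C2-C5 double bond. Beside the diene stands the alkyne, with a triple bond at C6-C7. C7 carries an ethyl group. C6 carries the carbonyl carbon of a trifluoromethyl ketone.

The new bond C9-C6 ties the methylene end of the diene to the alkyne carbon that bears the ketone. The new bond C5-C7 ties the carbon that bears the methoxy group to the alkyne carbon that bears the ethyl group. Nothing is broken outright, as no pair of bonded atoms comes apart. C9-C1 drops to a single bond, and C2-C5 drops to a single bond as well. C6-C7 drops from a triple to a double bond, and C1-C2 rises to a double bond.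

The product is one six-membered carbon ring with two double bonds, C1-C2 and C6-C7. C9 is now a ring methylene, and C5 is a stereocentre drawn with one defined configuration.

The geometries come from B3LYP-D3(BJ)/def2-SVP and stay the same at both levels; a reaction energy is the difference between the separate, relaxed molecules of the two sides; the comparison is of electronic energies in the gas phase.

For this step the calculation gives a reaction energy of -53.5 kcal/mol at M06-2X/def2-TZVP and of -56.8 kcal/mol at ωB97M-V/def2-TZVP, a shift of -3.3 kcal/mol.

Over 393 counted steps of this class, the median shift is -3.6 kcal/mol and eight of ten fall between -4.7 kcal/mol and -2.4 kcal/mol; this step, one of those counted, lies inside that span.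

For a further step of this class, the class's rule gives that step's reaction energy at ωB97M-V/def2-TZVP as the one at M06-2X/def2-TZVP less 3.6 kcal/mol; 1.2 kcal/mol is the margin (how far that span reaches from its median); the margin is on the shift between the two levels alone, not on how accurate either level is.

For this step the rule yields -53.5 kcal/mol less 3.6 kcal/mol, that is -57.1 kcal/mol, where ωB97M-V/def2-TZVP gives -56.8 kcal/mol; the difference, 0.3 kcal/mol, is inside the margin; if the 3.6 kcal/mol is left out, the gap comes to 3.3 kcal/mol.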